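`c1ccc([C:1]#[N+:9][S-:5])cc1.C1CC1[C:8]#[CH:4]>>c1ccc(-[c:1]2[n:9][s:5][cH:4][c:8]2C2CC2)cc1`

`c1ccc([C:1]#[N+:9][S-:5])cc1.c1csc([C:8]#[CH:4])c1>>c1ccc(-[c:1]2[n:9][s:5][cH:4][c:8]2-c2cccs2)cc1`

The pair shown is made of two reactions of a single class: each time, from left to right as drawn, a 1,3-dipolar cycloaddition of a nitrile sulfide to an alkyne.

The single change between the two reactions is the group on C8: a cyclopropyl group, a saturated three-membered carbon ring, in the cyclopropyl member, and a 2-thienyl group, a five-membered ring that holds one sulfur atom and is bonded through the carbon next to that sulfur, in the 2-thienyl member. The left-hand side of each reaction holds two separate molecules. One is the nitrile sulfide, common to both members: a phenyl group on C1, a triple bond C1-N9, and S5 bonded to N9, with a formal positive charge on N9 and a formal negative charge on S5. The other is a terminal alkyne with the triple bond C8-C4, where C4 carries a hydrogen and C8 carries the varied group. The right-hand side of each reaction is one molecule with no formal charges, built on a five-membered ring of C1, N9, S5, C4 and C8. Two bonds are new on that side, C1-C8 and S5-C4. The triple bonds C1-N9 and C8-C4 are gone, and each of these atom pairs is joined by a ring bond on the right-hand side. The varied group stands directly on C8 on both sides: on the left-hand side on an alkyne carbon, on the right-hand side on the ring carbon that holds the new bond C1-C8, one bond from C4.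

Lower means more negative or less positive, and a lower member is named only where the two differ by more than 1.0 kcal/mol; both reaction energies are defined alike: the difference between the separate, relaxed molecules of the two sides, with the left-hand side subtracted; structures are not part of the comparison: reactants and products are those optimised at B3LYP-D3(BJ)/def2-SVP for both levels; the four reaction energies are electronic energies, computed for the gas phase. At B3LYP/def2-SVP the cyclopropyl member shows a reaction energy of -68.2 kcal/mol, the 2-thienyl member one of -66.1 kcal/mol, so that the cyclopropyl member lies 2.1 kcal/mol lower. The cyclopropyl member's reaction energy at B3LYP-D3(BJ)/def2-SVP amounts to -77.5 kcal/mol, the 2-thienyl member's to -76.9 kcal/mol: too close to call, the difference being 0.6 kcal/mol. Subtracting the cyclopropyl member's reaction energy from the 2-thienyl member's gives the energy of a formal exchange: the 2-thienyl member's reaction forwards, the cyclopropyl member's backwards. The cyclopropyl member's reaction energy shifts by -9.3 kcal/mol between B3LYP/def2-SVP and B3LYP-D3(BJ)/def2-SVP; the 2-thienyl member's shifts by -10.8 kcal/mol; the difference between the two changes by 1.5 kcal/mol, from +2.1 kcal/mol to +0.6 kcal/mol. The count for this class covers 434 pairs built from 325 reactions: one reaction energy shifts by 8.4 kcal/mol and a pair's difference by 0.3 kcal/mol (median sizes); in eight pairs out of ten the difference changes by 0.9 kcal/mol at most; of 262 pairs with a lower member at B3LYP/def2-SVP, that member is still the lower at B3LYP-D3(BJ)/def2-SVP in 212, the other one in none, and the call is too close in 50; this pair is one of the pairs counted for the class. For a pair of the class that was not counted, take the difference at B3LYP-D3(BJ)/def2-SVP to be its value at B3LYP/def2-SVP: within 0.9 kcal/mol of that value eight times out of ten; the lower member stays the lower in 212 of 262 pairs that can be ranked; a difference changes by 0.3 kcal/mol in the median, a reaction energy on its own shifts by 8.4 kcal/mol: at least twice as much; agreement between the two settings is counted; the accuracy of either level is a separate matter. In this pair the difference changes by 1.5 kcal/mol, outside the rule's 0.9 kcal/mol; at B3LYP/def2-SVP the lower reaction energy belongs to the cyclopropyl member; at B3LYP-D3(BJ)/def2-SVP the call is too close.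

How often such an estimate holds was counted on some computed cases of the class; for further cases it may hold less often.

With the geometries unchanged, a better level, ωB97M-V/def2-TZVP, gives reaction energies of -84.6 kcal/mol for the cyclopropyl member and -84.8 kcal/mol for the 2-thienyl member.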